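The bonds to make and break are named by the labels in the drawing: `C=[C:3]([C:5](C)=[O:4])[CH2:6]N.[OH2:9]>>C=[C:3]([OH:9])[C:5](C)([OH:4])[CH2:6]N`. The bonds that change in this step: a carbon-carbon bond forms, a carbon-oxygen bond forms, a hydrogen-oxygen bond forms, a carbon-carbon bond breaks, a hydrogen-oxygen bond breaks and a carbon-oxygen double bond becomes a single bond; the members of its class, steps that start from two molecules, drawn from a public data set and recomputed here, share this pattern. Membership goes by the changing bonds and by which of them share an atom, not by what else the molecules bear; the largest member has 10 non-hydrogen atoms.

In the ketone `C=[C:3]([CH2:6]N)[C:5](C)=[O:4]`, the carbonyl carbon C5 bears O4 by a double bond, a methyl group and C3. C3 bears a terminal methylene by a double bond, and also C6. C6 is a methylene carbon with an amino group on it. C3 and C5 are neighbours, so C6 is one bond from C3 and two bonds from C5. The other molecule is water, `[OH2:9]`, with O9 bonded to H9 and to a second hydrogen.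

C6-C3 breaks and C5-C6 forms in the same step, and the aminomethyl group passes from C3 to C5. O9-H9 breaks, C3-O9 forms and O4-H9 forms: water is split across C3 and O4. C5-O4 drops to a single bond. At the saddle point the reacting atoms form a ring of six atoms. The product is `C=[C:3]([OH:9])[C:5](C)([OH:4])[CH2:6]N`: C3 now bears a hydroxyl group at O9, and C5 has four single bonds, among them the new ones to C6 and the hydroxyl group at O4.

The two barriers told here count from the separated molecules; in this class two molecules meet at the saddle point; all at B3LYP-D3(BJ)/def2-SVP, geometries and harmonic frequencies too, as ideal gases at 298.15 K and 1 atm each. The Gibbs free energy of activation is the electronic barrier plus the changes in zero-point energy and thermal enthalpy, plus the entropy term, which is minus the temperature times the change in entropy. A correction of +9.9 kcal/mol leads from this step's barrier of 67.6 kcal/mol in electronic energy to 77.5 kcal/mol in free energy. Two molecules become one unit at the saddle point, so free motion turns into vibration: the entropy term alone comes to +11.5 kcal/mol. 33 of this class's steps give a median correction of +10.9 kcal/mol; their middle four fifths span +9.7 kcal/mol to +11.7 kcal/mol; the step told here lies inside that range. With 10.9 kcal/mol added, the electronic barrier met the barrier in free energy within 1.2 kcal/mol in at least four of five counted steps; the same serves for a further step of the class. Here: 78.5 kcal/mol by the sum, 77.5 kcal/mol by the calculation: 1.0 kcal/mol apart, inside the margin.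

How often such an estimate holds was counted on some computed cases of the class; for further cases it may hold less often.

On the same geometries the more reliable ωB97M-V/def2-TZVP gives this step an electronic barrier of 74.9 kcal/mol.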